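Take the two structures as drawn, `COc1ccc([C:4](=[O:7])[CH:9]=[C:2]=[O:8])cc1` and `[O:8]=[C:2]=[CH:9][C:4](=[O:7])c1c(F)c(F)c(F)c(F)c1F`. Each has a ketene end, where C2 carries O8 and is joined to C9, and C9 is joined to the carbonyl carbon C4, which carries O7. The aryl group sits directly on C4, and that group is the one thing that differs: 4-methoxyphenyl in one member, pentafluorophenyl in the other. The partner in both is `[CH:6]#[C:1]OC`, with its methoxy group on C1 and a hydrogen on C6. Two bonds form, O7-C1 and C2-C6, so C4 is itself one of the reacting atoms, a member of the ring that closes.

What should a group on C4 do to this reaction? The forecaster reasoned that the chain from O7 through C4 and C9 to C2 would act as a four-atom diene. It reasoned that the methoxy group would make the alkyne an electron-rich partner, and that the diene would be the electron-poor one. The barrier should then fall as the diene grows more electron-deficient, and it should rise as the diene grows more electron-rich. The forecaster thought that 4-methoxyphenyl would push electron density into the carbonyl and leave C2 a weaker electrophile. Pentafluorophenyl should do the opposite and withdraw density through its five fluorine atoms, which should leave C2 more positive. The forecaster expected the pentafluorophenyl member to have the lower barrier, and it also guessed the size of the gap between the two members.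

Energies are given in electronic energy at ωB97M-V/def2-TZVP//B3LYP-D3(BJ)/def2-SVP in the gas phase, unless something else is named, and a barrier is counted from the separated molecules. The blind forecast that the pentafluorophenyl member would have the lower barrier holds: the barrier in electronic energy above the separated molecules at ωB97M-V/def2-TZVP//B3LYP-D3(BJ)/def2-SVP in the gas phase for the 4-methoxyphenyl member, 10.3 kcal/mol, is higher than that for the pentafluorophenyl member, 7.7 kcal/mol. In the calculation, the barrier in electronic energy above the separated molecules at ωB97M-V/def2-TZVP//B3LYP-D3(BJ)/def2-SVP in the gas phase of the 4-methoxyphenyl member lies 2.6 kcal/mol above that of the pentafluorophenyl member. As for the size of that difference, the blind forecast of 2.5 kcal/mol for the gap by which the pentafluorophenyl member would lie below the other, both barriers taken in electronic energy above the separated molecules at ωB97M-V/def2-TZVP//B3LYP-D3(BJ)/def2-SVP in the gas phase, came out 0.1 kcal/mol too small, which counts as a hit.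

What differs at the transition state? C4 is bonded to C9 and C9 to C2, the atom that takes the new bond to C6. In the optimised structures, C2-C6 at the transition state of the pentafluorophenyl member, 2.15 Å, is longer than that bond at the transition state of the 4-methoxyphenyl member, 2.09 Å. O7 stands directly on C4 and closes onto C1, the carbon with the methoxy group. At this contact, O7-C1 at the transition state of the 4-methoxyphenyl member, 2.64 Å, is shorter than that bond at the transition state of the pentafluorophenyl member, 2.68 Å.

How do the two forming bonds stand against each other within each member? The bond orders are of Wiberg's kind, in the IAO basis, at B3LYP-D3(BJ)/def2-SVP. At the transition state of the pentafluorophenyl member, O7-C1 is less advanced than C2-C6, and at the transition state of the 4-methoxyphenyl member, O7-C1 is less advanced than C2-C6. The transition state is early in both members, and the two members are about the same in the mean share of their change in bond order that the two forming bonds have made and the synchronicity, all at the transition state.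

Where does the step end? Each product, `COc1ccc(-c2cc(=O)cc(OC)o2)cc1` and `COc1cc(=O)cc(-c2c(F)c(F)c(F)c(F)c2F)o1`, is drawn with a six-membered ring that holds one oxygen and a carbonyl group. For the energy of the whole step, the calculation finds that the reaction energy in electronic energy between the separate, relaxed molecules of the two sides at ωB97M-V/def2-TZVP//B3LYP-D3(BJ)/def2-SVP in the gas phase for the pentafluorophenyl member, -71.3 kcal/mol, is lower than that for the 4-methoxyphenyl member, -68.3 kcal/mol. The two members also have a second pair of barriers: the barrier in electronic energy above the separated molecules at B3LYP-D3(BJ)/def2-SVP in the gas phase for the pentafluorophenyl member, 1.2 kcal/mol, is lower than that for the 4-methoxyphenyl member, 3.4 kcal/mol.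

And the C2-C6 distance at the transition state, how does it go with the barrier?

In this pair the lower barrier in electronic energy above the separated molecules at ωB97M-V/def2-TZVP//B3LYP-D3(BJ)/def2-SVP in the gas phase goes with the longer C2-C6 distance at the transition state.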